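Notes to self, this step: `C[CH:1]=[C:7]=O.FC=[C:4]=[O:6]>>C[C@@H:1]1[C:7](=O)[O:6]/[C:4]1=C\F`. The step drawn here, read from left to right, is a [2+2] cycloaddition of two ketenes to a 4-alkylidene beta-lactone (the diketene type).

New on the product side: C1-C4 and C7-O6, the two bonds that form between the partners. C1-C7 drops to a single bond, and C4-O6 drops to a single bond; each was a double bond of a ketene, one from each partner. On the left stands `C[CH:1]=[C:7]=O`, methylketene, where C1 is the carbon with the methyl group and C7 the central carbon with its oxygen. Next to it is `[O:6]=[C:4]=CF`, fluoroketene, with C4 as the central carbon, O6 as its oxygen, and fluorine and hydrogen on the terminal carbon. On the right stands `C[C@@H:1]1[C:7](=O)[O:6]/[C:4]1=C\F`, a four-membered ring of C1, C7, O6 and C4. C1 bears the methyl group and a hydrogen and is a stereocentre as drawn. C7 bears a carbonyl oxygen outside the ring. C4 has an exocyclic double bond to the carbon with fluorine and hydrogen.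

Only the level of the energy changes: the geometries are those of B3LYP-D3(BJ)/def2-SVP; reaction energies are differences between the separate, relaxed molecules of the two sides; electronic energies in the gas phase are used throughout. This step's reaction energy is -40.2 kcal/mol at M06-2X/def2-TZVP and -41.6 kcal/mol at ωB97M-V/def2-TZVP: the reaction energy shifts by -1.4 kcal/mol. In this class, with 134 steps counted, the median shift is -1.9 kcal/mol and eight of ten fall between -2.5 kcal/mol and -1.3 kcal/mol; not among those counted, this step lies inside that span. As to a further step of the class, take 1.9 kcal/mol off its reaction energy at M06-2X/def2-TZVP to estimate the one at ωB97M-V/def2-TZVP, with a margin of 0.6 kcal/mol, as far as that span reaches from the median; the margin tells how well the one level can stand in for the other in this class, not how accurate either is. Applied to this step, the rule turns -40.2 kcal/mol into -42.1 kcal/mol (less 1.9 kcal/mol), where ωB97M-V/def2-TZVP gives -41.6 kcal/mol; 0.5 kcal/mol apart, inside the margin.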